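`C[C:6](=O)[O:7]/[CH:8]=[CH:9]\[CH:3]=[N:4]\c1ccc([N+](=O)[O-])cc1`

Look at two bonds, N4-C6 and O7-C6, in this reaction: `C[C:6](=O)[O:7]/[CH:8]=[CH:9]\[CH:3]=[N:4]\c1ccc([N+](=O)[O-])cc1>>C[C:6](=O)[N:4](c1ccc([N+](=O)[O-])cc1)/[CH:3]=[CH:9]\[CH:8]=[O:7]`. The step drawn here, read from left to right, is a 1,5-shift of an acyl group from oxygen to nitrogen.

What is the reactant? You have a chain of three carbons, C8, C9 and C3, each carrying one hydrogen. C8 bears O7, and O7 carries the acetyl group, whose carbonyl carbon C6 holds a methyl group and a doubly bonded oxygen of its own. C8 and C9 are joined by a double bond, C9 and C3 by a single bond, and C3 is joined by a double bond to N4, an imine nitrogen. What does N4 bear? A six-membered phenyl ring with a nitro group para to the nitrogen.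

What has to happen at C6? This atom changes partners: N4-C6 forms and O7-C6 breaks. And what becomes of the chain between N4 and O7? C3-C9 rises to a double bond and C8-O7 rises to a double bond, while N4-C3 drops to a single bond and C9-C8 drops to a single bond. What is new in the product? N4 is now an amide nitrogen bearing the acetyl group, the nitrophenyl ring and C3, and C8 is an aldehyde carbon with O7 as its carbonyl oxygen.

Gas phase, electronic energies, barriers from the reactant at its lowest located minimum; the geometries come from B3LYP-D3(BJ)/def2-SVP. 18.9 kcal/mol at B3LYP/def2-SVP, 14.2 kcal/mol at B3LYP-D3(BJ)/def2-SVP: this step's barrier moves by -4.7 kcal/mol between the two. Over 146 steps of the class, computed alike, that change has a median of -3.3 kcal/mol; its middle eight tenths run from -4.8 kcal/mol to -0.8 kcal/mol: this step lies inside that span. For a next step computed alike expect the barrier at B3LYP-D3(BJ)/def2-SVP within 2.5 kcal/mol of its barrier at B3LYP/def2-SVP plus the class's median: eight of ten or more of the counted steps lay inside. If nothing is added, this step's barrier at B3LYP/def2-SVP is 4.7 kcal/mol off the one at B3LYP-D3(BJ)/def2-SVP; the sum with the median, 15.6 kcal/mol, is 1.4 kcal/mol off, within the allowance. This step belongs to the 146 steps counted.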